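In `C[Se@@:1](=[O:9])[CH2:4][CH2:6]c1ccc(Br)cc1>>C[Se:1][OH:9].Brc1ccc([CH:6]=[CH2:4])cc1`, H6-C6 and C4-Se1 have to break and H6-O9 has to form. As drawn, from left to right, this step is a selenoxide syn elimination. The reactant, `C[Se@@:1](=[O:9])[CH2:4][CH2:6]c1ccc(Br)cc1`, is a single neutral molecule with three groups on its selenium atom Se1: a methyl group, the oxygen O9, drawn with a double bond to Se1, and the methylene carbon C4. The selenium centre carries a stereo mark in the drawing. C4 is joined to a second methylene carbon, C6, and C6 bears two hydrogens, the named H6 among them, along with a six-membered benzene ring. A bromine atom stands on that ring, para to the two-carbon chain. Five named atoms take part in the change: Se1, C4, C6, H6 and O9. In the drawn reactant, the connections from O9 to H6 run through Se1, C4 and C6, and O9 and H6 share no bond. The benzene ring, its bromine and the methyl group on Se1 carry no labels, and their drawn bonds stay unchanged across the arrow. One molecule gives two. In `[CH2:4]=[CH:6]c1ccc(Br)cc1`, C6-C4 rises to a double bond; C6 bears the ring and one hydrogen, and C4 is a terminal methylene carbon. In `C[Se:1][OH:9]`, the new bond is H6-O9, and Se1-O9 drops to a single bond; Se1 bears the methyl group and O9, which is now a hydroxyl oxygen. Both barriers are electronic energies in the gas phase, counted from the reactant at its lowest located minimum, on geometries from B3LYP-D3(BJ)/def2-SVP. The barrier of this step: 18.4 kcal/mol at B3LYP-D3(BJ)/def2-SVP; 24.7 kcal/mol at ωB97M-V/def2-TZVP; the move, +6.3 kcal/mol. Over 62 steps of the class, computed alike, that change has a median of +7.7 kcal/mol; its middle eight tenths run from +6.2 kcal/mol to +9.2 kcal/mol: this step lies inside that span. For a next step of this class computed alike: add the class's median to the barrier at B3LYP-D3(BJ)/def2-SVP and allow for 1.5 kcal/mol: in eight of ten or more of these steps the sum lay that near the barrier at ωB97M-V/def2-TZVP. This step's own sum, 26.1 kcal/mol, misses its barrier at ωB97M-V/def2-TZVP by 1.4 kcal/mol: within the allowance; with nothing added the two barriers lie 6.3 kcal/mol apart; this step is one of the 62 steps counted.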